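`Fc1cccc([CH2:1][OH:3])c1.C1CC1[CH:9]=[O:6]`

H1-C9 and H3-O6 have to be made, and H1-C1 and O3-H3 have to be broken, in `Fc1cccc([CH2:1][OH:3])c1.C1CC1[CH:9]=[O:6]>>Fc1cccc([CH:1]=[O:3])c1.C1CC1[CH2:9][OH:6]`.

As drawn, from left to right, this step is an uncatalysed transfer of two hydrogens from an alcohol to a carbonyl group.

I read the drawing first. C1 is the alcohol carbon: it carries H1 and O3, and O3 carries H3. C9 is the aldehyde carbon, double-bonded to O6 and joined to a three-membered ring. The fluorine on the benzene ring and the three-membered ring are drawn unchanged on both sides. H1 has to end up on C9, and H3 on O6. With that, C1-O3 rises to a double bond and C9-O6 drops to a single bond.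

The saddle point and the minima on both sides were optimised at B3LYP-D3(BJ)/def2-SVP in gas phase, and every other level here is a single point on those geometries. How high is the barrier on these structures? How far does that number differ from level to level? Where does the reaction energy come out?

To keep the numbers straight, unless something else is named, an energy here is an electronic energy at B3LYP-D3(BJ)/def2-SVP in the gas phase and a barrier is counted from the separated molecules.

The count begins at the geometry's own level, where the optimised structures have a 19.4 kcal/mol barrier in electronic energy above the separated molecules at B3LYP-D3(BJ)/def2-SVP in the gas phase. A first single point comes to a 28.9 kcal/mol barrier in electronic energy above the separated molecules at B3LYP/6-31G(d)//B3LYP-D3(BJ)/def2-SVP in the gas phase. A second one, with another basis set, brings a 26.0 kcal/mol barrier in electronic energy above the separated molecules at B3LYP/def2-SVP//B3LYP-D3(BJ)/def2-SVP in the gas phase. Another functional gives a 27.4 kcal/mol barrier in electronic energy above the separated molecules at M06-2X/6-311+G(d,p)//B3LYP-D3(BJ)/def2-SVP in the gas phase. That functional with a further basis set has a 27.2 kcal/mol barrier in electronic energy above the separated molecules at M06-2X/def2-TZVP//B3LYP-D3(BJ)/def2-SVP in the gas phase. The last single point comes to a 28.2 kcal/mol barrier in electronic energy above the separated molecules at ωB97M-V/def2-TZVP//B3LYP-D3(BJ)/def2-SVP in the gas phase.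

Now the two sides of the step, taken apart. The geometry's own level has a reaction energy of -0.3 kcal/mol in electronic energy between the separate, relaxed molecules of the two sides at B3LYP-D3(BJ)/def2-SVP in the gas phase. The first single point gives a reaction energy of -0.6 kcal/mol in electronic energy between the separate, relaxed molecules of the two sides at B3LYP/6-31G(d)//B3LYP-D3(BJ)/def2-SVP in the gas phase. Next comes a reaction energy of -0.4 kcal/mol in electronic energy between the separate, relaxed molecules of the two sides at B3LYP/def2-SVP//B3LYP-D3(BJ)/def2-SVP in the gas phase. The other functional brings a reaction energy of 0.4 kcal/mol in electronic energy between the separate, relaxed molecules of the two sides at M06-2X/6-311+G(d,p)//B3LYP-D3(BJ)/def2-SVP in the gas phase. With its further basis set there is a reaction energy of 0.3 kcal/mol in electronic energy between the separate, relaxed molecules of the two sides at M06-2X/def2-TZVP//B3LYP-D3(BJ)/def2-SVP in the gas phase. The last single point has a reaction energy of 0.1 kcal/mol in electronic energy between the separate, relaxed molecules of the two sides at ωB97M-V/def2-TZVP//B3LYP-D3(BJ)/def2-SVP in the gas phase.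

Back to the barrier, now set against the geometry's own level and taken in the same order. For the first single point, from B3LYP-D3(BJ)/def2-SVP to B3LYP/6-31G(d)//B3LYP-D3(BJ)/def2-SVP the barrier, counted from the separated molecules, rises by 9.5 kcal/mol; both barriers are in electronic energy in the gas phase. One term of the geometry's own level has a number of its own: at B3LYP-D3(BJ)/def2-SVP, in electronic energy, the D3(BJ) dispersion term lowers the barrier, counted from the separated molecules, by 6.6 kcal/mol. With the other functional, from B3LYP-D3(BJ)/def2-SVP to M06-2X/6-311+G(d,p)//B3LYP-D3(BJ)/def2-SVP the barrier, counted from the separated molecules, rises by 8.0 kcal/mol; both barriers are in electronic energy in the gas phase. With its further basis set, from B3LYP-D3(BJ)/def2-SVP to M06-2X/def2-TZVP//B3LYP-D3(BJ)/def2-SVP the barrier, counted from the separated molecules, rises by 7.8 kcal/mol; both barriers are in electronic energy in the gas phase. For the last single point, from B3LYP-D3(BJ)/def2-SVP to ωB97M-V/def2-TZVP//B3LYP-D3(BJ)/def2-SVP the barrier, counted from the separated molecules, rises by 8.8 kcal/mol; both barriers are in electronic energy in the gas phase.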